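Notes to self. Start with what is drawn in `CO[B:1]([CH2:8]/[CH:3]=[CH:9]/Cl)OC`: B1 carries two methoxy groups and sits on the methylene carbon C8. C8 is joined to C3, and C3 is double-bonded to C9, which bears a chlorine. In `[O:7]=[CH:4]CF`, C4 is the aldehyde carbon, double-bonded to O7, and it bears a fluoromethyl group. Across the arrow, C9-C4 forms, B1-O7 forms and C8-B1 breaks, while C3-C8 rises to a double bond, C9-C3 drops to a single bond and O7-C4 drops to a single bond. At the transition state the reacting atoms B1, O7, C4, C9, C3 and C8 form a ring of six atoms, shaped as a boat.

The step drawn here, read from left to right, is an allylboration of an aldehyde.

The forecaster reasoned that the boat should cost energy through eclipsing along the forming C9-C4 bond. It thought the chlorine would make C9 less nucleophilic. The forecaster judged that the fluoromethyl group would make C4 more electrophilic and partly compensate. It reasoned that the two methoxy groups would weaken the Lewis acidity of B1. Those effects were expected to set the height of the barrier above the separated molecules. For the overall step, the forecaster reasoned that a carbon-boron bond and a carbon-oxygen double bond would be traded for a boron-oxygen and a carbon-carbon single bond. It expected the strong boron-oxygen bond to make the step clearly downhill, with the allylic chlorine tempering that slightly.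

Time for energies. Convention first: energies are given in electronic energy at ωB97M-V/def2-TZVP//B3LYP-D3(BJ)/def2-SVP in the gas phase, unless something else is named, and a barrier is counted from the separated molecules.

For the saddle point, the calculation finds a barrier in electronic energy above the separated molecules at ωB97M-V/def2-TZVP//B3LYP-D3(BJ)/def2-SVP in the gas phase that comes to 13.0 kcal/mol. The blind forecast of 22.0 kcal/mol for the barrier in electronic energy above the separated molecules at ωB97M-V/def2-TZVP//B3LYP-D3(BJ)/def2-SVP in the gas phase came out 9.0 kcal/mol too high.

Now the product side, where the step ends with a -46.1 kcal/mol reaction energy in electronic energy between the separate, relaxed molecules of the two sides at ωB97M-V/def2-TZVP//B3LYP-D3(BJ)/def2-SVP in the gas phase. The blind forecast of -26.0 kcal/mol for the reaction energy in electronic energy between the separate, relaxed molecules of the two sides at ωB97M-V/def2-TZVP//B3LYP-D3(BJ)/def2-SVP in the gas phase came out 20.1 kcal/mol too high.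

Back to the saddle point: from where is the climb counted? The two partners can also start as a complex, and that zero yields a barrier in electronic energy above the complex of the two partners at ωB97M-V/def2-TZVP//B3LYP-D3(BJ)/def2-SVP in the gas phase that comes to 18.9 kcal/mol. Counted from the complex of the two partners the barrier in electronic energy at B3LYP-D3(BJ)/def2-SVP in the gas phase is 8.7 kcal/mol higher than counted from the separated molecules. Keep basis-set superposition in mind: with a double-zeta basis, partners that sit close use each other's basis functions, so the complex and the saddle point both come out a few kcal/mol too low relative to the separated molecules.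

Next question: what happens when the structures stay put and the method changes? Keeping the structures of the saddle point and of the minima on both sides as B3LYP-D3(BJ)/def2-SVP gave them, the barrier in electronic energy above the separated molecules in the gas phase is 5.3 kcal/mol at B3LYP-D3(BJ)/def2-SVP, 7.6 kcal/mol at B3LYP-D3(BJ)/6-31G(d), 6.5 kcal/mol at M06-2X/6-31G(d), 16.3 kcal/mol at ωB97X-D/6-311+G(d,p) and 13.0 kcal/mol at ωB97M-V/def2-TZVP.

Each shift below is measured against the level of the geometry. The first comparison keeps the functional and swaps the basis set. Going from B3LYP-D3(BJ)/def2-SVP to B3LYP-D3(BJ)/6-31G(d)//B3LYP-D3(BJ)/def2-SVP, in electronic energy in the gas phase, raises the barrier, counted from the separated molecules, by 2.3 kcal/mol. The next two swap both functional and basis set. Going from B3LYP-D3(BJ)/def2-SVP to M06-2X/6-31G(d)//B3LYP-D3(BJ)/def2-SVP, in electronic energy in the gas phase, raises the barrier, counted from the separated molecules, by 1.3 kcal/mol. Then, going from B3LYP-D3(BJ)/def2-SVP to ωB97X-D/6-311+G(d,p)//B3LYP-D3(BJ)/def2-SVP, in electronic energy in the gas phase, raises the barrier, counted from the separated molecules, by 11.0 kcal/mol.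

Continuum media go last, two models for each of two media. Going from the gas phase to a conductor-like polarizable continuum model of toluene at B3LYP-D3(BJ)/def2-SVP, in electronic energy, raises the barrier, counted from the separated molecules, by 1.2 kcal/mol, and going from the gas phase to the SMD (solvation model based on density) continuum model of toluene at B3LYP-D3(BJ)/def2-SVP, in electronic energy, raises the barrier, counted from the separated molecules, by 1.9 kcal/mol. With the second medium, going from the gas phase to a conductor-like polarizable continuum model of acetonitrile at B3LYP-D3(BJ)/def2-SVP, in electronic energy, raises the barrier, counted from the separated molecules, by 2.1 kcal/mol, and going from the gas phase to the SMD (solvation model based on density) continuum model of acetonitrile at B3LYP-D3(BJ)/def2-SVP, in electronic energy, raises the barrier, counted from the separated molecules, by 2.4 kcal/mol.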